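`C1COC([c:10]2[n:1][n:8][cH:5][n:6][n:2]2)O1.C[C:4]#[CH:9]`

Bonds to make: C5-C4 and C10-C9, both new on the product side of `C1COC([c:10]2[n:1][n:8][cH:5][n:6][n:2]2)O1.C[C:4]#[CH:9]>>C[C:4]1=[CH:9][C@:10]2(C3OCCO3)[N:1]=[N:8][C@H:5]1[N:6]=[N:2]2`, with no bond gone outright. The step drawn here, read from left to right, is a Diels-Alder reaction of an azine with an alkyne.

On the left sits `[cH:5]1[n:8][n:1][c:10](C2OCCO2)[n:2][n:6]1`, a tetrazine: a six-membered ring whose two carbons, C10 and C5, are linked through N1 and N8 on one side and through N2 and N6 on the other. C5 carries a hydrogen. C10 carries a saturated five-membered ring with two oxygens, attached through the carbon between those oxygens. The partner is `[CH:9]#[C:4]C`, propyne: C9 is the terminal carbon with its hydrogen, and C4 carries the methyl group.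

On the right stands `C[C:4]1=[CH:9][C@:10]2(C3OCCO3)[N:1]=[N:8][C@H:5]1[N:6]=[N:2]2`, a bicycle with C5 and C10 as its bridgeheads, joined by three two-atom bridges: C4-C9, N8-N1 and N6-N2. The triple bond of the alkyne is a double bond in the product. In the old ring, C5-N6, C5-N8, N1-C10 and N2-C10 each drop to a single bond, while N6-N2 and N8-N1 each rise to a double bond.

By reaction energy is meant the difference between the separate, relaxed molecules of the two sides; the energies are electronic, in the gas phase; the two levels differ in how the energy is computed, not in the structures: the geometries are those of B3LYP-D3(BJ)/def2-SVP. At B3LYP-D3(BJ)/def2-SVP this step's reaction energy is -41.2 kcal/mol; at B3LYP-D3(BJ)/def2-TZVP it is -35.9 kcal/mol: a shift of +5.3 kcal/mol. In this class, with 182 steps counted, the median shift is +5.2 kcal/mol, with eight of ten between +4.1 kcal/mol and +6.1 kcal/mol; this step, one of those counted, lies inside that span. As to a further step of the class, the reaction energy at B3LYP-D3(BJ)/def2-TZVP is estimated as the one at B3LYP-D3(BJ)/def2-SVP plus 5.2 kcal/mol, usually to within 1.1 kcal/mol, that span's farthest reach from its median; that margin is on the change of level alone. Applied to this step, the rule turns -41.2 kcal/mol into -36.0 kcal/mol (plus 5.2 kcal/mol); the value computed at B3LYP-D3(BJ)/def2-TZVP is -35.9 kcal/mol, a gap of 0.1 kcal/mol, inside the margin; if the 5.2 kcal/mol is left out, the gap comes to 5.3 kcal/mol.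

How often such an estimate holds was counted on some computed cases of the class; for further cases it may hold less often.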